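`N#C[C:2]1(C#N)[CH2:9][N:8]1c1ccccc1F`

Groups first, for later me. C2 carries two cyano groups, both on that one carbon, and has no hydrogen. N8 carries a phenyl ring with a single fluorine on the ortho carbon. C9 carries two hydrogens and nothing else. These three atoms are joined to one another in a closed ring of three atoms, one nitrogen and two carbons, and every substituent on that ring stands on C2 or N8.

`N#C[C:2]1(C#N)[CH2:9][N:8]1c1ccccc1F>>N#C[C-:2](C#N)[N+:8](c1ccccc1F)=[CH2:9]`

Reading left to right: the reactant is a neutral molecule with no formal charges anywhere, a saturated three-membered ring bearing the groups above. One bond breaks, the carbon-carbon bond of that ring: C2-C9 breaks and the three-membered ring opens. In the product, C2 and C9 are connected only through N8. N8-C9 rises to a double bond, and C9 is now a methylene end on that double bond. N8 now bears a formal positive charge and C2 a formal negative charge, and the two cancel, leaving the product neutral overall.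

For this reaction's class there is a card (a summary in numbers, counted over reactions of one class), made from 49 reactions that we computed ourselves; as drawn, each is a ring opening of an aziridine to an azomethine ylide; without exception they start from an aziridine-2,2-dicarbonitrile with an aryl or hetaryl group on nitrogen. Measured from the minimum at the reactant end of the path, every barrier here is an electronic energy at ωB97M-V/def2-TZVP//B3LYP-D3(BJ)/def2-SVP in the gas phase. On the card the middle eight tenths of the barriers run from 32.1 kcal/mol to 33.5 kcal/mol, around a median of 32.6 kcal/mol. As an estimate for a member left out, the median of the others has a mean absolute error of 0.6 kcal/mol; for 98% of the members it lies within two kcal/mol. Estimated from the other members alone, this reaction's barrier is 32.6 kcal/mol. Computed for this reaction itself, the barrier is 33.7 kcal/mol. This reaction's barrier falls over the upper end of the span of eight of ten of the card's barriers. Estimate and calculation lie 1.1 kcal/mol apart, the estimate too low; on the mean the card errs by 0.6 kcal/mol, so this miss is the larger. At the saddle point, the card has C2-C9 between 2.00 Å and 2.02 Å in eight of ten reactions and estimates 2.01 Å; calculated: 2.02 Å.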